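The bonds in this step change inside a ring of five reacting atoms at the saddle point, and you can find those atoms in the drawn reaction: `C[C:6](C)=[S+:3][O-:8].C[C:2]#[C:1]c1ccccc1>>C[C:6]1(C)[S:3][O:8][C:1](c2ccccc2)=[C:2]1C`. The step drawn here, read from left to right, is a 1,3-dipolar cycloaddition of a sulfine (a thiocarbonyl oxide) to an alkyne. How many of the five does each molecule bring? The sulfine brings three, C6, S3 and O8, and the alkyne brings two, C2 and C1.

What do you see on the left of the arrow? In the sulfine, C6 bears two methyl groups and is doubly bonded to S3. S3 carries the formal positive charge and is singly bonded to O8, which carries the formal negative charge. In the alkyne, C2 and C1 are joined by a triple bond; C2 bears a methyl group and C1 bears a phenyl group.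

Which atom meets which? C6 meets C2, the alkyne carbon with the methyl group, and O8 meets C1, the alkyne carbon with the phenyl group. Two bonds form: C6-C2 and O8-C1. And the bonds already there? C6-S3 drops to a single bond, and C2-C1 drops from a triple to a double bond. S3-O8 is drawn single on both sides of the arrow. The phenyl group and the three methyl groups stay attached where they are.

What is new in the product? A ring runs through C6, S3, O8, C1 and C2, and S3 and O8 carry no formal charge. C6 now bears four single bonds: two to its methyl groups, one to S3 and one to C2. C1 now bears O8 beside its phenyl group, and C2 bears C6 beside its methyl group.

Both barriers count from the separated molecules, at B3LYP-D3(BJ)/def2-SVP in the gas phase, with geometries and harmonic frequencies of that level; in this class two molecules meet at the saddle point. Vibrations keep half a quantum each even at absolute zero: the zero-point energy; its change on the way to the saddle point goes into the barrier. This reaction's barrier: 16.6 kcal/mol in electronic energy, 17.7 kcal/mol with zero-point energy; the correction is +1.1 kcal/mol. 615 reactions of the class are counted: their median correction is +1.0 kcal/mol, and four of five run from +0.7 kcal/mol to +1.3 kcal/mol. For a further reaction of the class: its electronic barrier plus 1.0 kcal/mol, margin 0.3 kcal/mol: enough in at least four of five counted reactions. Here: 16.6 kcal/mol plus 1.0 kcal/mol makes 17.6 kcal/mol, against 17.7 kcal/mol computed: 0.1 kcal/mol apart, inside the margin. The def2-SVP basis is too small for the bonds of oxidised sulfur. On the same geometries the more reliable ωB97M-V/def2-TZVP gives this step an electronic barrier of 26.7 kcal/mol.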